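What happens, bond by bond, when this nitrone meets a thiocarbonyl group?

Good question, and the patient way to answer it is to start at the reactant end of the path, with the structures themselves. Here is the reaction as drawn: `C/[CH:5]=[N+:4](/C)[O-:9].[CH2:8]=[S:2]>>C[C@@H:5]1[N:4](C)[O:9][CH2:8][S:2]1`.

On the left stand two separate molecules. In `C/[CH:5]=[N+:4](/C)[O-:9]`, C5 carries a methyl group and one hydrogen and is double-bonded to N4. N4 carries a second methyl group and a formal positive charge, and it is also bonded to O9, which carries a formal negative charge. In `[CH2:8]=[S:2]`, the methylene carbon C8 is double-bonded to S2, and that is the whole molecule.

The step drawn here, read from left to right, is a 1,3-dipolar cycloaddition of a nitrone to a thiocarbonyl group.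

A note on the bonds: the bond orders are of Wiberg's kind, in the IAO basis.

Now read the right side, `C[C@H:5]1[S:2][CH2:8][O:9][N:4]1C`, atom by atom. C5 is bonded to S2 there, and O9 is bonded to C8, so two bonds form, C5-S2 and O9-C8. In the same drawing, C5-N4 drops to a single bond and S2-C8 drops to a single bond. The formal charges on N4 and O9 are gone, and the two methyl groups stay on C5 and N4. Going round from C5, the atoms run through S2, C8, O9 and N4 and back to C5. The product is a ring of five atoms.

Those are the two ends of the step, and the path between them is what we follow now. What follows is electronic energy at B3LYP-D3(BJ)/def2-SVP in the gas phase wherever nothing else is named, with each barrier counted from the complex of the two partners. The path has a single stage.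

Keep your eye on two pairs of atoms, C5 with S2 and O9 with C8. 26% into the stretch of the path in which the bonds change, the electronic energy at B3LYP-D3(BJ)/def2-SVP in the gas phase stands at 1.4 kcal/mol above the complex of the two partners; C5-S2 is 2.70 Å long (bond order 0.20), O9-C8 is 2.10 Å long (0.33).

Where does the transition state lie? The transition state comes at 33% of the stretch of the path in which the bonds change.

How high is it? The calculation gives a barrier in electronic energy above the complex of the two partners at B3LYP-D3(BJ)/def2-SVP in the gas phase that comes to 1.5 kcal/mol, next to a barrier in electronic energy above the complex of the two partners at ωB97M-V/def2-TZVP//B3LYP-D3(BJ)/def2-SVP in the gas phase that comes to 2.3 kcal/mol.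

How far have the bond changes come at that saddle point? Judged by how far the bond changes have come at the transition state, 27% on average (under 40% early, over 60% late), the transition state is early; the per cent of the stretch says where it lies on the way, which is another measure.

Now go to the other side of the transition state and look again at the same two pairs, C5 with S2 and O9 with C8. 76% into the stretch of the path in which the bonds change, the electronic energy at B3LYP-D3(BJ)/def2-SVP in the gas phase stands at 9.1 kcal/mol below the complex of the two partners; C5-S2 is 2.27 Å long (bond order 0.66), O9-C8 is 1.52 Å long (0.86).

The point at 76% of that stretch is not the path's end: its energy stands 10.8 kcal/mol above the minimum at the product end of the path. The step as a whole has a reaction energy of -19.9 kcal/mol in electronic energy between the minima at the two ends of the path at B3LYP-D3(BJ)/def2-SVP in the gas phase.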